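Notes on the bonds to make in `COC(=O)[c:5]1o[cH:8][cH:1][cH:9]1.CCC[CH:2]=[O:6]>>CCC[C@H:2]1[C@@H:8]2O[C@@:5](C(=O)OC)([CH:9]=[CH:1]2)[O:6]1`: C8-C2 forms and C5-O6 forms. Nothing breaks outright, but the drawn bonds around them change. C2-O6 drops to a single bond, C8-C1 drops to a single bond, C9-C5 drops to a single bond, and C1-C9 rises to a double bond.

Reading the partners off the drawing: C5 and C8 are the two carbons next to the oxygen of the five-membered ring, and C5 carries the ester group. C2 is the aldehyde carbon with the propyl group on it, and O6 is its oxygen. So the carbon end of the aldehyde goes to C8 and its oxygen goes to C5. The old ring oxygen stays on as a bridge between C5 and C8, and C5 ends up with two oxygens, the ester group and C9 on it.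

The step drawn here, read from left to right, is a hetero-Diels-Alder reaction of a diene with a heterodienophile.

At the saddle point the reacting atoms form a ring of six atoms, C8, C1, C9, C5, O6 and C2, and the transition state is endo, with the propyl group as the reference group. The saddle point and the minima on both sides were optimised at B3LYP-D3(BJ)/def2-SVP. Every other level here is a single point on those geometries.

Open questions for later me: what does going to each other level do to the barrier, and in which direction? How high is the barrier at each level? The setting, unless another is named: electronic energy, B3LYP-D3(BJ)/def2-SVP, the gas phase, with a barrier measured from the separated molecules.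

Start with the dispersion term: at B3LYP-D3(BJ)/def2-SVP, in electronic energy, the D3(BJ) dispersion term lowers the barrier, counted from the separated molecules, by 7.3 kcal/mol. Next, a change of basis set: in electronic energy in the gas phase, the change from B3LYP-D3(BJ)/def2-SVP to B3LYP-D3(BJ)/def2-TZVP//B3LYP-D3(BJ)/def2-SVP raises the barrier, counted from the separated molecules, by 3.7 kcal/mol. Then a change of both functional and basis set: in electronic energy in the gas phase, the change from B3LYP-D3(BJ)/def2-SVP to PBE0-D3(BJ)/def2-TZVP//B3LYP-D3(BJ)/def2-SVP lowers the barrier, counted from the separated molecules, by 1.1 kcal/mol. One more of that kind: in electronic energy in the gas phase, the change from B3LYP-D3(BJ)/def2-SVP to ωB97X-D/def2-TZVP//B3LYP-D3(BJ)/def2-SVP raises the barrier, counted from the separated molecules, by 4.2 kcal/mol.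

For the height itself, in that same order of levels, keeping the structures of the saddle point and of the minima on both sides as B3LYP-D3(BJ)/def2-SVP gave them, the barrier in electronic energy above the separated molecules in the gas phase is 27.9 kcal/mol at B3LYP-D3(BJ)/def2-SVP, 35.2 kcal/mol at B3LYP/def2-SVP, 31.6 kcal/mol at B3LYP-D3(BJ)/def2-TZVP, 26.8 kcal/mol at PBE0-D3(BJ)/def2-TZVP, 28.9 kcal/mol at ωB97X-D/def2-SVP and 32.1 kcal/mol at ωB97X-D/def2-TZVP.

Now the other end of the step: how far apart do the product and the separated reactants lie at each level? Start from a 13.4 kcal/mol reaction energy between the separate, relaxed molecules of the two sides, in electronic energy at B3LYP-D3(BJ)/def2-SVP in the gas phase. Beside it stands a 20.4 kcal/mol reaction energy between the separate, relaxed molecules of the two sides, in electronic energy at B3LYP/def2-SVP//B3LYP-D3(BJ)/def2-SVP in the gas phase. Then comes a 17.6 kcal/mol reaction energy between the separate, relaxed molecules of the two sides, in electronic energy at B3LYP-D3(BJ)/def2-TZVP//B3LYP-D3(BJ)/def2-SVP in the gas phase. Next on the page goes an 8.4 kcal/mol reaction energy between the separate, relaxed molecules of the two sides, in electronic energy at PBE0-D3(BJ)/def2-TZVP//B3LYP-D3(BJ)/def2-SVP in the gas phase. The notes also need an 8.5 kcal/mol reaction energy between the separate, relaxed molecules of the two sides, in electronic energy at ωB97X-D/def2-SVP//B3LYP-D3(BJ)/def2-SVP in the gas phase. And the run ends on an 11.9 kcal/mol reaction energy between the separate, relaxed molecules of the two sides, in electronic energy at ωB97X-D/def2-TZVP//B3LYP-D3(BJ)/def2-SVP in the gas phase.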